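Here is the step on the board: `Cl[C:3]#[N+:6][N-:5]c1ccccc1.COC[C:7]#[N:2]>>COC[c:7]1[n:5](-c2ccccc2)[n:6][c:3](Cl)[n:2]1`. What sits on the reacting atoms? You find a chlorine on C3, a phenyl ring on N5 and a methoxymethyl group on C7, while N6 and N2 carry no substituent. The step drawn here, read from left to right, is a 1,3-dipolar cycloaddition of a nitrile imine to a nitrile.

What is the molecule on the left? It is a chain of three heavy atoms, C3, N6 and N5, plus its two end groups. C3-N6 is drawn as a triple bond and N6-N5 as a single bond, with a formal positive charge on N6 and a formal negative charge on N5. And its partner? That is methoxyacetonitrile, where N2 is the end atom of the triple bond N2-C7 and C7 is attached to the methylene carbon.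

What do you find on the right? You find one neutral molecule, a triazole, whose ring of five atoms runs C7, N5, N6, C3, N2 and back to C7, with three nitrogens and two carbons.

Which bonds are new? There are two. C3-N2 forms between the carbon end of the chain and the nitrile nitrogen, and N5-C7 forms between the nitrogen end of the chain and the nitrile carbon. Which bonds are gone? In the drawing, no link between two atoms breaks. C3-N6 and N2-C7, triple on the left, are ring bonds on the right, and the product carries no formal charges.

All energies are electronic energies in the gas phase; reaction energies are differences between the separate, relaxed molecules of the two sides; both levels are run on one set of geometries, from B3LYP-D3(BJ)/def2-SVP. For this step the calculation gives a reaction energy of -87.4 kcal/mol at B3LYP-D3(BJ)/def2-SVP and of -90.6 kcal/mol at ωB97M-V/def2-TZVP: a shift of -3.2 kcal/mol. In this class, with 63 steps counted, the median shift is -1.9 kcal/mol and eight of ten fall between -3.8 kcal/mol and -0.7 kcal/mol; this step, one of those counted, lies inside that span. For a further step in this class, the reaction energy at ωB97M-V/def2-TZVP is estimated as the one at B3LYP-D3(BJ)/def2-SVP less 1.9 kcal/mol; the margin is 1.9 kcal/mol, as far as that span reaches from the median; what the margin covers is the shift's spread among the counted steps, not the error of either level. Applied to this step, the rule turns -87.4 kcal/mol into -89.3 kcal/mol (less 1.9 kcal/mol); the value computed at ωB97M-V/def2-TZVP is -90.6 kcal/mol; the difference, 1.3 kcal/mol, is inside the margin.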